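The forecaster had the drawn structures, the list of bonds that change, and the method to be used. It had no energy, no distance and no bond order from the calculation.

The starting material is `C=C/C=C\C(=C)c1cccc(C#N)c1`, with labels `N#Cc1cccc([C:9](/[CH:7]=[CH:5]\[CH:8]=[CH2:1])=[CH2:6])c1`. It is an open chain of six carbons, running C6, C9, C7, C5, C8, C1, with a methylene group at either end. C9 carries a phenyl ring that bears a cyano group in the meta position. The product is `N#Cc1cccc([C:9]2=[CH:7][CH:5]=[CH:8][CH2:1][CH2:6]2)c1`, a six-membered ring holding two double bonds. The drawings show how one becomes the other. C1-C6 forms. C1-C8, C5-C7 and C9-C6 each drop to a single bond. C8-C5 and C7-C9 each rise to a double bond.

The forecaster reasoned that the aryl group stays conjugated on both sides of the step, so that it should shift the barrier only slightly. It thought that the remote cyano group would add hardly anything to that. The forecaster argued that two plain methylene ends should meet without any penalty from substituents. It expected an enthalpic cost from bending the chain and partly breaking three pi bonds. It also expected an entropic cost from freezing a flexible chain into one shape. From these the forecaster concluded that the closure would be moderately demanding. The forecaster pictured all six electrons reorganising along with the new bond, and it expected a transition state placed accordingly along the path, with the two ends still clearly apart.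

Now to the computed geometry, starting with the gap between the two methylene carbons. The optimised saddle point has C1-C6 measuring 2.27 Å at the transition state, against C1-C6 measuring 1.53 Å at the product end of the path. On that distance, the blind forecast of 2.18 Å for C1-C6 at the transition state is 0.09 Å shorter than the calculated value and counts as a hit.

How far along are the bonds at that point? For what comes next, charges are IAO charges and bond orders are Wiberg bond orders in the IAO basis, at B3LYP-D3(BJ)/def2-SVP. The new contact shows a bond order of 0.42 for C1-C6 at the transition state, and C1-C6 has covered 40% of the way to its product bond order. Around the chain the calculation finds a bond order of 1.50 for C1-C8, a bond order of 1.46 for C5-C7 and a bond order of 1.43 for C9-C6. The remaining two links of the chain show a bond order of 1.40 for C8-C5 and a bond order of 1.34 for C7-C9. As for the course of the path, the path runs in one stage. The blind forecast that the transition state would be central holds: this is a central transition state.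

That leaves the energies, and for these the level is ωB97M-V/def2-TZVP//B3LYP-D3(BJ)/def2-SVP in the gas phase and the energies are given in free energy (low modes after Grimme, 1 atm), unless something else is named; a barrier is counted from the minimum at the reactant end of the path. Ring closure comes with a -24.5 kcal/mol reaction energy in free energy (low modes after Grimme, 1 atm) between the minima at the two ends of the path at ωB97M-V/def2-TZVP//B3LYP-D3(BJ)/def2-SVP in the gas phase. To get over the saddle point the triene faces a 22.9 kcal/mol barrier in free energy (low modes after Grimme, 1 atm) above the minimum at the reactant end of the path at ωB97M-V/def2-TZVP//B3LYP-D3(BJ)/def2-SVP in the gas phase. Regarding this height, the blind forecast of 29.0 kcal/mol for the barrier in free energy (low modes after Grimme, 1 atm) above the minimum at the reactant end of the path at ωB97M-V/def2-TZVP//B3LYP-D3(BJ)/def2-SVP in the gas phase lies 6.1 kcal/mol over the calculated value.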